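Aminomethanol, `[NH2:3][CH2:7][OH:8]`, carries an amino group, a hydroxyl group and two hydrogens on its reacting carbon C7; dimethylcarbamic acid, `CN(C)[C:2](=[O:6])O`, carries a dimethylamino group and a hydroxyl group on its carbonyl carbon C2. The reaction as drawn is `[OH:8][CH2:7][NH2:3].CN(C)[C:2](O)=[O:6]>>[O:8]=[CH:7][NH2:3].CN(C)[CH:2](O)[OH:6]`. The class of this step gathers steps that start from two molecules, drawn from a public data set and recomputed alike, in each of which, as here, a carbon-hydrogen bond forms, a hydrogen-oxygen bond forms, a carbon-hydrogen bond breaks, a hydrogen-oxygen bond breaks, a carbon-oxygen single bond becomes a double bond and a carbon-oxygen double bond becomes a single bond. In the steps of one class the same bonds change and the same ones share an atom; the members have at most 9 non-hydrogen atoms. One of the two hydrogens on C7 is H7, the hydroxyl oxygen O8 on C7 carries H8, and O6 is the carbonyl oxygen on C2. H7 passes from C7 to C2: C7-H7 breaks and H7-C2 forms. H8 passes from O8 to O6: O8-H8 breaks and H8-O6 forms. C7-O8 rises to a double bond, and C2-O6 drops to a single bond. At the saddle point six of the seven named atoms form a ring, and the other one, N3, lies outside it. The products are formamide, `[NH2:3][CH:7]=[O:8]`, whose C7 now bears a carbonyl oxygen, the amino group and one hydrogen, and `CN(C)[CH:2](O)[OH:6]`, whose C2 now bears the dimethylamino group, two hydroxyl groups and the former H7. Electronic energies in the gas phase, barriers from the separated molecules; both levels on geometries from B3LYP-D3(BJ)/def2-SVP. This step's barrier reads 30.8 kcal/mol at B3LYP-D3(BJ)/def2-SVP and 41.2 kcal/mol at ωB97M-V/def2-TZVP, a move by +10.4 kcal/mol. In its class, 30 steps computed alike, the same change comes to +9.1 kcal/mol in the median and to between +8.1 kcal/mol and +10.1 kcal/mol in eight of ten: this step lies over the upper end of that span. What carries over to a next step computed alike is the barrier at B3LYP-D3(BJ)/def2-SVP plus the class's median, with an allowance of 1.0 kcal/mol, as an estimate of the barrier at ωB97M-V/def2-TZVP: the sum lay that near in eight of ten or more of the steps counted. Left as it stands, this step's 30.8 kcal/mol at B3LYP-D3(BJ)/def2-SVP lies 10.4 kcal/mol from its barrier at ωB97M-V/def2-TZVP; once the median is added the distance is 1.3 kcal/mol (the sum: 39.9 kcal/mol): outside the allowance. The 30 steps counted include this step.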